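`COC(=O)CC1(C)C[C:8](=[O+:5][O-:2])C1`

The bonds to be made and broken lie among C8, O5 and O2 in the reaction as drawn: `COC(=O)CC1(C)C[C:8](=[O+:5][O-:2])C1>>COC(=O)CC1(C)C[C:8]2(C1)[O:5][O:2]2`. The step drawn here, read from left to right, is a closure of a carbonyl oxide to a dioxirane. The molecule on the left is a cyclobutane with a carbonyl oxide unit on its ring carbon C8: a double bond joins C8 to O5, and a single bond joins O5 to the terminal oxygen O2. O5 bears a formal positive charge and O2 a formal negative charge, so the unit is charge-separated within a molecule that is neutral overall. The molecule on the right is its isomer, a spiro compound in which C8 is the one atom shared by the four-membered carbon ring and a three-membered ring of C8, O5 and O2. Neither oxygen bears a formal charge there. The new bond is C8-O2, which forms between the terminal oxygen and the carbon. C8-O5 drops to a single bond. C8 has three bonded neighbours on the left and four on the right. The ring atom across from C8 is a quaternary carbon bearing a methyl group and a methylene group that ends in the methyl ester group. Everything here is at B3LYP-D3(BJ)/def2-SVP in the gas phase, the geometries and harmonic frequencies too; the two reaction energies told here are taken between the reactant and the product, each at its lowest located minimum, as the product side's energy less the reactant side's; the class is one in which one molecule becomes another; 298.15 K, every species an ideal gas at 1 atm; the entropy term means minus the temperature times the entropy of the product side less that of the reactant side, so lost entropy shows as a plus. This step has an electronic reaction energy of -19.6 kcal/mol; in free energy it stands at -19.9 kcal/mol: a correction of -0.3 kcal/mol. By itself the entropy term is -0.5 kcal/mol: no molecule is gained or lost, so almost none of the free motion becomes vibration, or vibration free motion; the rest of the correction, +0.2 kcal/mol, is zero-point energy and thermal enthalpy. Over 17,607 computed steps of every class in which one molecule becomes another (up to 26 non-hydrogen atoms), the corrections have their median at +0.1 kcal/mol; -1.6 kcal/mol to +3.1 kcal/mol holds four in five; without a class to go by, the rule by the count of molecules gives the estimate: the electronic reaction energy itself, with a margin of 3.0 kcal/mol. +1.1 kcal/mol is the median correction of 32 counted steps of this one class; four in five of them lie from +0.3 kcal/mol to +1.6 kcal/mol; this step lies under that range. The class's own rule puts the reaction energy in free energy of a further step of the class at its electronic reaction energy plus 1.1 kcal/mol, margin 0.8 kcal/mol, and at least four in five of the counted corrections lie that near the median; the two margins come from how far the corrections scatter; the error of the level itself is in neither; this class's margin exceeds half of its median correction (0.8 kcal/mol against 1.1 kcal/mol): four in five counted steps are corrected the same way, by anything from +0.3 kcal/mol to +1.6 kcal/mol, so the class's rule gives the sign rather than the amount. This step by the count of molecules: -19.6 kcal/mol unchanged, against -19.9 kcal/mol from the calculation, a gap of 0.3 kcal/mol, inside the count's margin of 3.0 kcal/mol. By the class's rule the estimate is -19.6 kcal/mol plus 1.1 kcal/mol, or -18.5 kcal/mol: a gap of 1.4 kcal/mol to the computed -19.9 kcal/mol, outside that rule's margin of 0.8 kcal/mol; the nearer estimate is the one by the count of molecules.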